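`C[Si](C)(C)CC[C@@:6]1([O:4]C)[N:7]=[N:5]1`

Which groups sit on the reacting atoms? C6, the ring carbon of `C[Si](C)(C)CC[C@@:6]1([O:4]C)[N:7]=[N:5]1`, carries two substituents: a methoxy group, attached through O4, and a two-carbon chain that ends in a trimethylsilyl group. N7 and N5 carry no substituent at all; each is bonded to C6 and to the other nitrogen. The step as drawn is `C[Si](C)(C)CC[C@@:6]1([O:4]C)[N:7]=[N:5]1>>C[Si](C)(C)CC[C:6][O:4]C.[N:7]#[N:5]`.

The step drawn here, read from left to right, is a loss of dinitrogen from a diazirine to a carbene.

How is the reactant built? Three atoms make up its ring: C6, N7 and N5. Single bonds join C6 to each nitrogen, and a double bond joins N7 to N5. C6 has four bonds in all: two in the ring, one to O4 and one to a methylene carbon of the chain.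

Where does the silicon stand? Two methylene groups separate it from C6, and it bears three methyl groups besides the chain. None of its bonds is among those that change.

Which bonds change? Two bonds break, C6-N7 and C6-N5. Both belong to the ring, so the ring is lost. N7-N5 rises to a triple bond.

What comes out on the right of the arrow? One molecule gives two: `[N:7]#[N:5]`, made of N7 and N5, and the carbene `C[O:4][C:6]CC[Si](C)(C)C`. In the carbene, C6 bears no nitrogen and has two bonds, one to O4 and one to the chain.

The geometries come from B3LYP-D3(BJ)/def2-SVP; the barriers, electronic energies in the gas phase, count from the reactant at its lowest located minimum. 28.6 kcal/mol at B3LYP-D3(BJ)/def2-SVP, 29.5 kcal/mol at ωB97M-V/def2-TZVP: this step's barrier moves by +0.9 kcal/mol between the two. In its class, 56 steps computed alike, the same change comes to +1.3 kcal/mol in the median and to between -0.2 kcal/mol and +2.7 kcal/mol in eight of ten: this step lies inside that span. For a next step of this class computed alike: add the class's median to the barrier at B3LYP-D3(BJ)/def2-SVP and allow for 1.5 kcal/mol: in eight of ten or more of these steps the sum lay that near the barrier at ωB97M-V/def2-TZVP. For this step the sum is 29.9 kcal/mol and the barrier at ωB97M-V/def2-TZVP 29.5 kcal/mol: 0.4 kcal/mol apart, within the allowance; taken as it is, the barrier at B3LYP-D3(BJ)/def2-SVP misses that at ωB97M-V/def2-TZVP by 0.9 kcal/mol; this step is itself among the 56 steps counted.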